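The forecaster thought at once of a shift of the alkynyl group along a chain of three carbons. The structures as drawn are these. The reactant `C#[C:1][C@@H:2](N)[C:6](C)=[C:5]=O` has the alkynyl carbon C1 on C2, which also bears the amino group and a hydrogen. C2 is bonded to C6, which bears the methyl group and is doubly bonded to C5, and C5 is doubly bonded to oxygen. In the product `C#[C:1][C:5](=O)/[C:6](C)=[CH:2]\N` C1 is bonded to C5, C5 is a carbonyl carbon, and the amino group stands on a doubly bonded C2. Between the two pictures C2-C1 breaks and C5-C1 forms. C5-C6 drops to a single bond, and C6-C2 rises to a double bond. The four reacting atoms C1, C2, C6 and C5 form a ring of four atoms at the transition state.

The forecaster reasoned that the amino group would push electron density toward the breaking bond, and that C2 would take on iminium character. It reasoned that C5 would be the electrophilic site and that C1 could carry negative charge. The forecaster pictured a polarized migration in which the alkynyl group would keep partial bonding to both ends of the chain. The forecaster argued that the old bond should be largely broken before the new one had developed, and that the tight arrangement over the three chain carbons should cost energy. The barrier was expected to be considerable without being prohibitive. The forecaster judged that the migrating group would be bound weakly at both ends, so both partial bonds should be long. The breaking bond was expected to be somewhat the shorter of the two. The forecaster concluded that the transition state would be central.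

The geometry comes next. The saddle point of the calculation shows C2-C1 at 1.86 Å and C5-C1 at 1.76 Å at the transition state. The guess that the breaking bond would be the shorter does not hold. For what lies behind these distances a convention is needed: the bond orders are of Wiberg's kind, in the IAO basis and the charges are IAO charges, at B3LYP-D3(BJ)/def2-SVP on the data set's geometries. The calculation gives a C2-C1 bond order of 0.51 at the transition state and a C5-C1 bond order of 0.58. The two bonds of the chain show a C5-C6 bond order of 1.45 and a C6-C2 bond order of 1.05. On the share of each change: C2-C1 stands at 50% of its change in bond order, and C5-C1 stands at 56% of its change in bond order. The guess that the old bond would be largely broken before the new one had developed does not hold. On the two as a pair: on average the two forming and breaking bonds stand at 53% of their change in bond order. The charges that the calculation gives are -0.14 e on C1, 0.34 e on C5 and 0.10 e on C2.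

The remaining question is how high the saddle point stands, and for the energies what follows is electronic energy at B3LYP-D3/TZVP in the gas phase wherever nothing else is named, with each barrier counted from the reactant as the data set optimised it on its own. The energies are the RGD1 data set's own, at B3LYP-D3/TZVP; the set assigned the saddle point to this reaction with a trained classifier and reports no path followed from it at a DFT level; bond orders and charges are ours, at B3LYP-D3(BJ)/def2-SVP on the data set's geometries. The data set lists this step in the opposite direction: the side told here as the reactant is the one that it lists as the product, and the barrier told here is counted from the data set's own energies of the saddle point and of that side. The calculation gives a barrier of 40.5 kcal/mol in electronic energy at B3LYP-D3/TZVP in the gas phase (above the reactant as the data set optimised it on its own). Between the two sides it gives a reaction energy in electronic energy at B3LYP-D3/TZVP in the gas phase (between the molecules of the two sides, each as the data set optimised it on its own) that comes to -21.3 kcal/mol. For the back reaction it gives a reverse barrier in electronic energy at B3LYP-D3/TZVP in the gas phase (above the product as the data set optimised it on its own) that comes to 61.8 kcal/mol.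

The verdicts are taken item by item. On the barrier: the blind forecast of 29.0 kcal/mol for the barrier in electronic energy at B3LYP-D3/TZVP in the gas phase (above the reactant as the data set optimised it on its own) lies 11.5 kcal/mol under the calculated value. On the breaking bond: the blind forecast of 2.10 Å for C2-C1 at the transition state is 0.24 Å longer than the calculated value. On the forming bond: the forecast of 2.25 Å for C5-C1 is 0.49 Å longer than the calculated value. On the position of the transition state: the blind forecast that the transition state would be central holds: the transition state is central.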